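Here is the problem as it is set. Take the step `[O:4]1[CH:3]=[N+:2]([CH2-:7])[CH2:1]1>>[O:4]=[CH:3][N:2]1[CH2:7][CH2:1]1`. How high is the barrier above the reactant, and where does the transition state stand between the two sides, early, central or late? Give your answer in the following convention. Bond orders (Wiberg, IAO basis) and IAO charges are ours, at B3LYP-D3(BJ)/def2-SVP on the geometries of the data set of Grambow, Pattanaik and Green, as is any energy named at that level. The saddle point and the energies at ωB97X-D3/def2-TZVP are that set's own: electronic energies in the gas phase, each side as the set optimised it. The set checked that the motion of the imaginary mode fits the bonds that change, and it reports no path followed down from the saddle point. In the set the step runs the other way round, from the side told here as the product; the barrier at the set's level is counted from the set's own energies of the saddle point and of the side told here as the reactant.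

Now look at the structures with me. The reactant is a four-membered ring of C1, N2, C3 and O4, drawn with a positive charge on N2. An exocyclic methylene carbon, C7, sits on N2 and is drawn with a negative charge. What does the product look like? It has a three-membered ring of N2, C7 and C1, and a formyl group on N2. So O4-C1 breaks and C7-C1 forms. In the drawing O4-C3 rises to a double bond, and N2-C3 drops to a single bond.

What would you say with no computer at hand? The forecaster reasoned that the leaving oxygen should be excellent, since it would become a carbonyl oxygen next to nitrogen. It thought that the nucleophilic carbon would pay no cost to reach its neighbour. The forecaster judged that the energy-rich reactant and the large driving force should keep the climb small. It expected only two opposing factors, the compressed angle of attack in a ring of three and the lost delocalisation of the carbanion. It also expected a forming bond that would still be long and a breaking bond that would be only somewhat stretched.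

How high is the climb, then? The calculation gives a barrier above the reactant that comes to 24.2 kcal/mol. On the height: the blind forecast of 12.0 kcal/mol for the barrier was 12.2 kcal/mol too low. The two sides are separated by a -65.2 kcal/mol reaction energy. For the way back you find a reverse barrier above the product that comes to 89.4 kcal/mol.

What does the saddle point look like? Its reacting atoms form a ring of five atoms, and the optimised structure shows lengths of 1.77 Å for O4-C1 and 2.32 Å for C7-C1 at the transition state. For reference, you have an O4-C1 distance of 1.43 Å in the reactant, and the new ring has a C7-C1 distance of 1.49 Å in the product. The blind forecast of 1.95 Å for O4-C1 at the transition state was 0.18 Å too long. As for the carbon-carbon contact, the forecast of 2.10 Å for C7-C1 was 0.22 Å too short.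

How far have the bonds changed there? In bond order, O4-C1 has made 45% of its change in bond order, and C7-C1 has made 38% of its change in bond order. Put as one figure, on average the two forming and breaking bonds stand at 42% of their change in bond order. On its position between the two sides: this is a central transition state.

The answer: a barrier of 24.2 kcal/mol above the reactant at ωB97X-D3/def2-TZVP; a central transition state.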